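What barrier and what transition state belong to the step `FC(F)(F)/[CH:2]=[CH:5]/[CH:3]=[CH2:4].Fc1ccc(C[CH:8]=[O:7])cc1>>Fc1ccc(C[C@H:8]2[C@@H:2](C(F)(F)F)[CH:5]=[CH:3][CH2:4][O:7]2)cc1`?

The forecaster could see the structures, the bonds that change, the level and the medium; it could see no number of the calculation.

The step drawn here, read from left to right, is a hetero-Diels-Alder reaction of a diene with a heterodienophile.

Partner A is `[CH2:4]=[CH:3]/[CH:5]=[CH:2]/C(F)(F)F`, which bears C2, C3, C4 and C5, and partner B is `[O:7]=[CH:8]Cc1ccc(F)cc1`, which bears O7 and C8.

The drawing can be read directly. Partner A carries its four chain carbons in the order C2, C5, C3, C4, with the trifluoromethyl group on C2 and a methylene end at C4. Partner B offers the carbonyl C8-O7, and C8 bears the fluorobenzyl arm. Two bonds form, C2-C8 and C4-O7, and they close a six-membered ring of O7, C8, C2, C5, C3 and C4. C5-C3 rises to a double bond, while C2-C5, C3-C4 and C8-O7 each drop to a single bond.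

The forecaster reasoned that an aldehyde with no acid or metal to activate it would be a poor partner for a carbon diene. It reasoned that the trifluoromethyl group would make the diene electron-poor as well, and it expected that neither partner would offer a strongly polarized frontier orbital to the other. The forecaster concluded that the addition would be hard and that the barrier would be high. The forecaster thought that O7 would be the more nucleophilic atom of the carbonyl and that C4 would be the more accessible and more electrophilic terminus. It expected C4-O7 to be somewhat more advanced than C2-C8 at the transition state. It pictured a transition state that would sit near the middle of the path.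

The answer takes these questions in turn, beginning with the height of the climb. For the energies, what follows is electronic energy at ωB97M-V/def2-TZVP on geometries from B3LYP-D3(BJ)/def2-SVP in the gas phase, with each barrier counted from the separated molecules, wherever nothing else is named.

Keeping the structures of the saddle point and of the minima on both sides as B3LYP-D3(BJ)/def2-SVP gave them, the barrier in electronic energy above the separated molecules in the gas phase is 15.1 kcal/mol at B3LYP-D3(BJ)/def2-SVP, 23.0 kcal/mol at M06-2X/def2-TZVP, 22.6 kcal/mol at ωB97X-D/6-311+G(d,p), 18.4 kcal/mol at ωB97X-D/def2-SVP and 22.8 kcal/mol at ωB97M-V/def2-TZVP.

The blind forecast of 31.5 kcal/mol for the barrier in electronic energy above the separated molecules at ωB97M-V/def2-TZVP//B3LYP-D3(BJ)/def2-SVP in the gas phase was 8.7 kcal/mol too high.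

Over the whole step, the calculation arrives at a reaction energy of -26.4 kcal/mol in electronic energy between the separate, relaxed molecules of the two sides at ωB97M-V/def2-TZVP//B3LYP-D3(BJ)/def2-SVP in the gas phase.

What does it cost to bring the two partners into the shape of the saddle point, and what is won back there? The 28.4 kcal/mol of electronic energy to distort partner A, the 13.8 kcal/mol of electronic energy to distort partner B and the electronic interaction energy of -27.1 kcal/mol between them add up to the barrier of 15.1 kcal/mol in electronic energy above the separated molecules at B3LYP-D3(BJ)/def2-SVP in the gas phase.

The next question concerns the structure at the top of the climb. That structure is a saddle point with a single imaginary frequency of 525i cm-1, and the reacting atoms form a ring of six atoms in the endo arrangement.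

At the carbon end of the new ring, the optimised structure has C2-C8 at 2.08 Å at the transition state.

The forecast of 2.22 Å for C2-C8 was 0.14 Å too long, which counts as a hit.

The oxygen end of the ring shows C4-O7 at 1.98 Å.

The forecast of 2.05 Å for C4-O7 was 0.07 Å too long, which counts as a hit.

For scale, the product has C2-C8 at 1.55 Å at the product end of the path and C4-O7 at 1.42 Å.

The remaining question is how far the bonding has moved at the saddle point. For the bond changes, charges are IAO charges and bond orders are Wiberg bond orders in the IAO basis, at B3LYP-D3(BJ)/def2-SVP.

The two new links appear there as C2-C8 with a bond order of 0.45 at the transition state and C4-O7 with a bond order of 0.38.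

The chain of the diene has C5-C3 with a bond order of 1.44, C2-C5 with a bond order of 1.37 and C3-C4 with a bond order of 1.44, and the carbonyl has C8-O7 with a bond order of 1.43.

Between the partners, partner A has given up 0.16 e of charge at the transition state, and partner B has taken up 0.16 e of charge at the transition state.

In the motion across the saddle point, of the stretching of the two forming bonds in the imaginary mode, C2-C8 makes up 52%.

C2-C8 has made 46% of its change in bond order at the transition state, and C4-O7 has made 39% of its change in bond order. By this measure, the forecast that C4-O7 would be somewhat more advanced than C2-C8 does not hold.

The two forming bonds have made 43% of their change in bond order on average.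

The blind forecast that the transition state would be central holds: the saddle point is central.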